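Which bonds have to change in `CC[C@@H:8](CC(C)C)[C:7](=O)[CH:2]=[N+:9]=[N-:1]>>CC[C@@H:8](CC(C)C)[CH:2]=[C:7]=O.[N:9]#[N:1]`? C8-C2 forms, C8-C7 breaks and C2-N9 breaks. C7-C2 rises to a double bond, and N9-N1 is drawn as a triple bond on the right, in the nitrogen molecule that leaves. C8 keeps its ethyl group, its isobutyl group and its hydrogen on both sides of the arrow, and the oxygen stays on C7. What changes at C8 is its carbon partner: C7 on the left, C2 on the right.

The step drawn here, read from left to right, is a Wolff rearrangement.

One bond made and two broken: how high is the saddle point of this step, and how far does that number depend on the level of theory? A barrier is always a barrier at some level, so the next thing to ask is where the structures come from. The saddle point and the minima on both sides were optimised at B3LYP-D3(BJ)/def2-SVP, and every other level here is a single point on those geometries. What follows is electronic energy at B3LYP-D3(BJ)/def2-SVP in the gas phase wherever nothing else is named, with each barrier counted from the reactant at its lowest located minimum.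

What does a change of level do to this barrier? Each level has to be asked on its own. For the first single point, set against B3LYP-D3(BJ)/def2-SVP, B3LYP/6-31G(d)//B3LYP-D3(BJ)/def2-SVP lowers the barrier, counted from the reactant at its lowest located minimum, by 2.5 kcal/mol, both in electronic energy in the gas phase. What of the next one, on the same structures? Here, set against B3LYP-D3(BJ)/def2-SVP, B3LYP-D3(BJ)/6-31G(d)//B3LYP-D3(BJ)/def2-SVP lowers the barrier, counted from the reactant at its lowest located minimum, by 3.0 kcal/mol, both in electronic energy in the gas phase. A third name now comes in, and the question is the same. In this case, set against B3LYP-D3(BJ)/def2-SVP, M06-2X/6-31G(d)//B3LYP-D3(BJ)/def2-SVP lowers the barrier, counted from the reactant at its lowest located minimum, by 2.5 kcal/mol, both in electronic energy in the gas phase. Two levels remain, and the sign of each shift is still open. For the fourth, set against B3LYP-D3(BJ)/def2-SVP, ωB97X-D/6-311+G(d,p)//B3LYP-D3(BJ)/def2-SVP lowers the barrier, counted from the reactant at its lowest located minimum, by 3.5 kcal/mol, both in electronic energy in the gas phase. For the fifth, set against B3LYP-D3(BJ)/def2-SVP, ωB97X-D/def2-SVP//B3LYP-D3(BJ)/def2-SVP raises the barrier, counted from the reactant at its lowest located minimum, by 2.0 kcal/mol, both in electronic energy in the gas phase.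

Those are differences. Where do the barriers themselves stand? With the saddle point and the minima on both sides kept as optimised at B3LYP-D3(BJ)/def2-SVP, the barrier in electronic energy above the reactant at its lowest located minimum in the gas phase comes to 41.8 kcal/mol at B3LYP-D3(BJ)/def2-SVP, 39.3 kcal/mol at B3LYP/6-31G(d), 38.8 kcal/mol at B3LYP-D3(BJ)/6-31G(d), 39.3 kcal/mol at M06-2X/6-31G(d), 38.3 kcal/mol at ωB97X-D/6-311+G(d,p) and 43.9 kcal/mol at ωB97X-D/def2-SVP.

One question remains open: what lies at the end of the arrow, once the two product molecules are apart and relaxed, and what does each level say of it? The geometry's own level comes to a reaction energy of -21.6 kcal/mol in electronic energy between the separate, relaxed molecules of the two sides at B3LYP-D3(BJ)/def2-SVP in the gas phase. Taken in the same sequence as before, the first single point brings a reaction energy of -26.1 kcal/mol in electronic energy between the separate, relaxed molecules of the two sides at B3LYP/6-31G(d)//B3LYP-D3(BJ)/def2-SVP in the gas phase. The second shows a reaction energy of -22.7 kcal/mol in electronic energy between the separate, relaxed molecules of the two sides at B3LYP-D3(BJ)/6-31G(d)//B3LYP-D3(BJ)/def2-SVP in the gas phase. The third yields a reaction energy of -27.5 kcal/mol in electronic energy between the separate, relaxed molecules of the two sides at M06-2X/6-31G(d)//B3LYP-D3(BJ)/def2-SVP in the gas phase. The fourth carries a reaction energy of -29.2 kcal/mol in electronic energy between the separate, relaxed molecules of the two sides at ωB97X-D/6-311+G(d,p)//B3LYP-D3(BJ)/def2-SVP in the gas phase. The fifth closes the series with a reaction energy of -24.3 kcal/mol in electronic energy between the separate, relaxed molecules of the two sides at ωB97X-D/def2-SVP//B3LYP-D3(BJ)/def2-SVP in the gas phase.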